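The question is how high the barrier of the step `Cl[C:7]1=[CH:6][CH:3]=[CH:4]C1.C1COC([CH:8]=[O:5])O1>>Cl[C@:7]12C[C@H:4]([CH:3]=[CH:6]1)[O:5][C@@H:8]2C1OCCO1` stands at each level of theory applied to it, and how far those values lie from one another.

In `Cl[C:7]1=[CH:6][CH:3]=[CH:4]C1` a chlorine atom sits on C7, at one end of the chain C7, C6, C3, C4, and a methylene group links C4 back to C7 in a five-membered ring. In `[O:5]=[CH:8]C1OCCO1` the aldehyde carbon C8 carries a five-membered ring with two oxygen atoms, and O5 is the aldehyde oxygen. Two bonds form: C7-C8 joins the carbon bearing chlorine to the carbon bearing that ring, and C4-O5 closes the other side. C7-C6, C3-C4 and C8-O5 each drop to a single bond, and C6-C3 rises to a double bond. The chlorine stays on C7 in the product `Cl[C@@]12C=C[C@@H](C1)O[C@@H]2C1OCCO1`. The step drawn here, read from left to right, is a hetero-Diels-Alder reaction of a diene with a heterodienophile.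

The endo saddle point, where the reacting atoms form a ring of six atoms, and the minima on both sides were optimised at B3LYP-D3(BJ)/def2-SVP. Every other level is a single point on those geometries. B3LYP-D3(BJ)/6-31G(d) has the same functional with another basis set, while ωB97X-D/def2-TZVP has another functional and another basis set. How far does the barrier shift on going to each of them? How high is it at each level?

For the energies, what follows is electronic energy at B3LYP-D3(BJ)/def2-SVP in the gas phase, with each barrier counted from the separated molecules, wherever nothing else is named.

Take the change of basis set to begin with: set against B3LYP-D3(BJ)/def2-SVP, B3LYP-D3(BJ)/6-31G(d)//B3LYP-D3(BJ)/def2-SVP moves the barrier, counted from the separated molecules, by 0.1 kcal/mol: the two values count as about the same; both barriers are in electronic energy in the gas phase. Then comes the change of functional and basis set: set against B3LYP-D3(BJ)/def2-SVP, ωB97X-D/def2-TZVP//B3LYP-D3(BJ)/def2-SVP raises the barrier, counted from the separated molecules, by 8.4 kcal/mol; both barriers are in electronic energy in the gas phase.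

As for the barriers themselves, on the geometries optimised at B3LYP-D3(BJ)/def2-SVP, the saddle point's and those of the minima on both sides, the barrier in electronic energy above the separated molecules in the gas phase comes to 8.4 kcal/mol at B3LYP-D3(BJ)/def2-SVP, 8.5 kcal/mol at B3LYP-D3(BJ)/6-31G(d) and 16.8 kcal/mol at ωB97X-D/def2-TZVP.

What is the energy of the step itself, from the two separate reactants to the product? The calculation starts with a reaction energy of -15.7 kcal/mol at B3LYP-D3(BJ)/def2-SVP in the gas phase, in electronic energy, between the separate, relaxed molecules of the two sides. Next comes a reaction energy of -15.6 kcal/mol at B3LYP-D3(BJ)/6-31G(d)//B3LYP-D3(BJ)/def2-SVP in the gas phase, in electronic energy, between the separate, relaxed molecules of the two sides. The last entry is a reaction energy of -12.8 kcal/mol at ωB97X-D/def2-TZVP//B3LYP-D3(BJ)/def2-SVP in the gas phase, in electronic energy, between the separate, relaxed molecules of the two sides.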